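A: Start with the groups on the reacting atoms in `CNC(=O)[C:5](/[CH:4]=[CH:8]/CCC[CH:7]=[CH2:1])=[CH2:6]>>CNC(=O)[C:5]1=[CH:4][C@@H:8]2CCC[C@H:7]2[CH2:1][CH2:6]1`. C5 carries the secondary amide group, and C6 beside it is a methylene end. C4 and C8 each bear one hydrogen, and C8 also holds a chain of three methylene groups that runs to C7. C7 and C1 are the terminal alkene, with C1 as its methylene end.

B: Which bonds change as drawn?

A: Two bonds form, C8-C7 and C6-C1. C4-C5 rises to a double bond, while C8-C4, C5-C6 and C7-C1 each drop to a single bond. The drawn product has a six-membered ring fused to a five-membered ring. As drawn, from left to right, this step is an intramolecular Diels-Alder reaction.

B: What would one expect from these structures, going by the forecast?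

A: The forecaster reasoned that the unactivated terminal alkene would give no strong polarization to lower the barrier. It reasoned that the amide on C5 would perturb the diene only modestly. The trans ring fusion was expected to twist the chain, which should push the barrier up.

B: And the course of the bonds?

A: The forecaster thought that the tether would force C8 and C7 together, so C8-C7 should form before C6-C1. Both bonds were expected to form through a single transition state and no intermediate, so the path should run in one stage. The forecaster judged that the transition state would be central between the two ends.

B: What conventions do the numbers follow?

A: In what comes next, barriers are counted from the minimum at the reactant end of the path; unless something else is named they are given in electronic energy, in the gas phase, at B3LYP-D3(BJ)/def2-SVP. Bond orders are Wiberg bond orders in the IAO basis and charges are IAO charges.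

B: Look at C8-C7 and C6-C1 near the start of the stretch. Where do they stand?

A: In the calculation, at 3% of the stretch of the path in which the bonds change the electronic energy at B3LYP-D3(BJ)/def2-SVP in the gas phase is 9.6 kcal/mol above the minimum at the reactant end of the path, with C8-C7 at 2.67 Å (bond order 0.06), C6-C1 at 2.71 Å (0.06).

B: How high is the barrier?

A: The computed path has a barrier of 17.9 kcal/mol in electronic energy above the minimum at the reactant end of the path at B3LYP-D3(BJ)/def2-SVP in the gas phase. Beside it stands a barrier of 22.8 kcal/mol in electronic energy above the minimum at the reactant end of the path at ωB97M-V/def2-TZVP//B3LYP-D3(BJ)/def2-SVP in the gas phase. The blind forecast of 27.0 kcal/mol for the barrier in electronic energy above the minimum at the reactant end of the path at B3LYP-D3(BJ)/def2-SVP in the gas phase lies 9.1 kcal/mol over the calculated value.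

B: Where does the transition state lie?

A: The transition state comes at 44% of the stretch of the path in which the bonds change. The blind forecast that the transition state would be central does not hold: judged by how far the bond changes have come, the transition state is early.

B: Do C8-C7 and C6-C1 change together or one after the other?

A: C8-C7 reaches half of its change at 57% of the stretch of the path in which the bonds change, and C6-C1 reaches half of its change at 51% of that stretch. On the sequence: the blind forecast that C8-C7 would change before C6-C1 along the path has these numbers leaning against it: they put C6-C1 ahead, though not by enough on every measure for a firm call.

B: How many stages does the path have?

A: The forecast that the path would run in one stage holds: the path runs in one stage.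

B: Now take C8-C7 and C6-C1 at the far side of the stretch. Where do they stand there?

A: The calculation has it that at 99% of the stretch of the path in which the bonds change the electronic energy at B3LYP-D3(BJ)/def2-SVP in the gas phase is 24.8 kcal/mol below the minimum at the reactant end of the path, with C8-C7 at 1.68 Å (bond order 0.91), C6-C1 at 1.61 Å (0.97). At 99% of that stretch the path is not yet at its end: the energy there lies 12.1 kcal/mol above the minimum at the product end of the path. The computed step has a reaction energy in electronic energy between the minima at the two ends of the path at B3LYP-D3(BJ)/def2-SVP in the gas phase that comes to -36.9 kcal/mol.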